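`FC(F)(F)[C:4]#[N+:6][O-:7].CC(=O)C1=CC(=O)[CH:5]=[CH:1]C1=O`

The ring in which the bonds change at the saddle point holds five atoms, C4, N6, O7, C1 and C5, of the reaction `FC(F)(F)[C:4]#[N+:6][O-:7].CC(=O)C1=CC(=O)[CH:5]=[CH:1]C1=O>>CC(=O)C1=CC(=O)[C@@H:5]2[C:4](C(F)(F)F)=[N:6][O:7][C@@H:1]2C1=O`. On the left, C4 carries the trifluoromethyl group and is triply bonded to N6, which bears a formal positive charge and is joined to O7, the bearer of a formal negative charge. The partner is a six-membered ring with two ring carbonyl groups and an acetyl group. C5 and C1 are the two hydrogen-bearing carbons of one ring double bond; the other ring double bond carries the acetyl group. Two bonds form: C4-C5 and O7-C1. C5-C1 drops to a single bond, and the triple bond C4-N6 becomes a double bond in the product. The acetyl group and the other ring double bond are drawn unchanged.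

The step drawn here, read from left to right, is a 1,3-dipolar cycloaddition of a nitrile oxide to an alkene.

The saddle point and the minima on both sides were optimised at B3LYP-D3(BJ)/def2-SVP in the gas phase; each other level below is a single point on those geometries. How high does the saddle point stand above the separated molecules, and how far does that number differ from one level to the next? What does the reaction energy come to at each level? The level here is B3LYP-D3(BJ)/def2-SVP in the gas phase and the kind of energy electronic energy, save where another is named; a barrier is measured from the separated molecules.

The shifts come ahead of the barriers themselves. One new level changes the functional and keeps the basis set: going from B3LYP-D3(BJ)/def2-SVP to ωB97X-D/def2-SVP//B3LYP-D3(BJ)/def2-SVP, in electronic energy in the gas phase, raises the barrier, counted from the separated molecules, by 3.5 kcal/mol. A second keeps the functional and changes the basis set: going from B3LYP-D3(BJ)/def2-SVP to B3LYP-D3(BJ)/6-31G(d)//B3LYP-D3(BJ)/def2-SVP, in electronic energy in the gas phase, lowers the barrier, counted from the separated molecules, by 1.6 kcal/mol. A third differs from the geometry's own level in the basis set and in the dispersion term: going from B3LYP-D3(BJ)/def2-SVP to B3LYP/6-31G(d)//B3LYP-D3(BJ)/def2-SVP, in electronic energy in the gas phase, raises the barrier, counted from the separated molecules, by 6.8 kcal/mol.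

Now the barriers, in the same order of levels. The starting value is a barrier of 5.0 kcal/mol above the separated molecules, in electronic energy at B3LYP-D3(BJ)/def2-SVP in the gas phase. With the change of functional, the calculation gives a barrier of 8.5 kcal/mol above the separated molecules, in electronic energy at ωB97X-D/def2-SVP//B3LYP-D3(BJ)/def2-SVP in the gas phase. With the change of basis set, the saddle point stands at a barrier of 3.4 kcal/mol above the separated molecules, in electronic energy at B3LYP-D3(BJ)/6-31G(d)//B3LYP-D3(BJ)/def2-SVP in the gas phase. The third new level yields a barrier of 11.8 kcal/mol above the separated molecules, in electronic energy at B3LYP/6-31G(d)//B3LYP-D3(BJ)/def2-SVP in the gas phase.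

The reaction energies come in the same order. The starting value here is a reaction energy of -38.3 kcal/mol between the separate, relaxed molecules of the two sides, in electronic energy at B3LYP-D3(BJ)/def2-SVP in the gas phase. With the change of functional, the entry is a reaction energy of -45.7 kcal/mol between the separate, relaxed molecules of the two sides, in electronic energy at ωB97X-D/def2-SVP//B3LYP-D3(BJ)/def2-SVP in the gas phase. With the change of basis set, the step has a reaction energy of -41.7 kcal/mol between the separate, relaxed molecules of the two sides, in electronic energy at B3LYP-D3(BJ)/6-31G(d)//B3LYP-D3(BJ)/def2-SVP in the gas phase. The third new level yields a reaction energy of -34.3 kcal/mol between the separate, relaxed molecules of the two sides, in electronic energy at B3LYP/6-31G(d)//B3LYP-D3(BJ)/def2-SVP in the gas phase.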